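Which groups sit where in `N=[C:2]=[N:1][C:5](=O)[CH3:6]>>[H]/N=[C:2](\[N:1]=[C:5]=O)[CH3:6]`: C5 is a carbonyl carbon bearing the methyl carbon C6, and this acetyl group stands on N1. N1 is doubly bonded to C2, and C2 is doubly bonded on its other side to a terminal nitrogen carrying one hydrogen. Steps of two public data sets, computed anew, with the same pattern of forming, breaking and order-changing bonds between the same elements make up its class.

The reactant is an acetyl carbodiimide with an open nitrogen end. C2 has two neighbours, both nitrogens; N1 has two neighbours, C5 and C2; C5 has three, the oxygen, N1 and C6. No formal charge is drawn on any atom. C6 is the atom that changes partner: C6-C5 breaks and C6-C2 forms, one bond of each kind. The methyl group goes across with its three hydrogens intact, and N1 is the atom bridging the two carbons it leaves and reaches. C5-N1 rises to a double bond, and N1-C2 drops to a single bond. The carbonyl oxygen stays on C5 and the terminal nitrogen stays on C2, each with its double bond as drawn, and the N-H bond is untouched. At the saddle point of this step the reacting atoms C6, C5, N1 and C2 form a ring of four atoms. The product is an isomer of the reactant and holds an isocyanate group: C5 now bears N1 and the oxygen, each by a double bond, and C2 now bears the methyl group, the imine nitrogen and N1.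

Geometries from B3LYP-D3(BJ)/def2-SVP; on them electronic energies in the gas phase, barriers from the minimum at the reactant end of the path. At B3LYP/def2-SVP this step's barrier is 69.8 kcal/mol, at B3LYP-D3(BJ)/def2-SVP 69.2 kcal/mol: a move by -0.6 kcal/mol. The class's own record, 135 steps computed alike: a median move of -0.6 kcal/mol, eight of ten from -1.4 kcal/mol to +0.3 kcal/mol: this step lies inside that span. A next step of this class computed alike: its barrier at B3LYP/def2-SVP plus the class's median, give or take 0.9 kcal/mol, is what to expect at B3LYP-D3(BJ)/def2-SVP: it held in eight of ten or more of these steps. On this step itself 69.8 kcal/mol with the median added gives 69.2 kcal/mol, 0.0 kcal/mol from the 69.2 kcal/mol at B3LYP-D3(BJ)/def2-SVP: within that allowance; taken as it is, the barrier at B3LYP/def2-SVP misses that at B3LYP-D3(BJ)/def2-SVP by 0.6 kcal/mol; this step is itself among the 135 steps counted.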